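How far along its path does the saddle point of this step lie, and where does that stand among the other steps of its class?

Let us take this slowly. We begin at the reactant end of the path, before any bond has started to change. Written out with its labelled atoms, the step runs `COC(=O)[c:4]1[n:5][n:8][n:6](-c2cccc(OC)c2)[n:2]1>>COC(=O)[C:4]#[N+:2][N-:6]c1cccc(OC)c1.[N:5]#[N:8]`.

As drawn, from left to right, this step is a loss of dinitrogen from a 2,5-disubstituted tetrazole to a nitrile imine.

Take the reactant alone for a moment. It is a five-membered ring made of one carbon and four nitrogen atoms. Walk round it with the labels: C4 is bonded to N5, N5 to N8, N8 to N6, N6 to N2, and N2 closes the circuit to C4.

Now look at what each atom carries. C4, the only ring carbon, bears a methyl ester group through its carbonyl carbon. N6 bears a phenyl ring, and that phenyl ring has a methoxy group at a meta position. N2, N5 and N8 bear no substituent at all. The two substituted ring atoms, C4 and N6, are not neighbours: N2 stands between them on one side, and the pair N5 and N8 on the other.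

Next, the bonds. Two bonds break, C4-N5 and N6-N8, and those two cuts split the ring into two fragments. One fragment is the pair N5 and N8, which leaves as dinitrogen, `N#N`, with a triple bond joining its two atoms. The other fragment keeps the chain C4, N2, N6 with both substituents in place, and that is the nitrile imine, `COC(=O)[C:4]#[N+:2][N-:6]c1cccc(OC)c1`. In it, as drawn, C4 and N2 are joined by a triple bond, N2 carries a formal positive charge and N6 a formal negative charge. The ester group stays on C4, and the methoxyphenyl group stays on N6.

No pair of atoms that was apart in the reactant becomes bonded here: C4-N2 and N5-N8 are both ring bonds in the reactant. So the path is read on four bonds, the two that break and the two that stay and gain bond order. What remains to ask is how far the breaking bonds have come at the saddle point.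

How far a bond has come means the share that it has made of its change in Wiberg bond order between the path's two ends; energies are electronic, at B3LYP-D3(BJ)/def2-SVP, in the gas phase, counted from the minimum at the reactant end of the path. This step's barrier is 36.1 kcal/mol and its reaction energy +15.2 kcal/mol. The saddle point has C4-N5 at 1.79 Å (bond order 0.49) and N6-N8 at 2.37 Å (bond order 0.21). There the two breaking bonds have come 73% of their way on the mean; in its class, 278 steps computed alike, the median is 68% and eight of ten lie between 67% and 71%: this step lies over the upper end of that span. Of these steps the half with a reaction energy of +19.6 kcal/mol or under has its saddle points at a median of 68%, the other half at 68%: within a point of each other: in this class the two halves do not part; this step is of the less uphill half. Beside two other classes computed alike, from the most downhill on, each with its median reaction energy and the median of how far the bonds have come at its saddle points: a gas-phase insertion of a singlet carbene into the O-H bond of a single alcohol molecule, 81 steps: -64.2 kcal/mol, 48%; a ring closure of an alpha-diazoimine to a 1,2,3-triazole, 76 steps: -20.9 kcal/mol, 20%; this step's class, 278 steps: +19.6 kcal/mol, 68%. Eight of ten or more of the steps of this step's class keep within 3 points of its median; allow for as much on a next step of the class.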